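I start with what hangs on the reacting atoms in `C/[C:7]([CH3:2])=[CH:1]/[CH:6]=[CH:3]\C=C\F>>C[C:7](=[CH2:2])/[CH:1]=[CH:6]\[CH2:3]/C=C/F`. C7 carries two methyl groups, and one of them is C2, which holds H2. C7 is double-bonded to C1, C1 is single-bonded to C6, and C6 is double-bonded to C3. C1 and C6 each carry one hydrogen. C3 carries one hydrogen and the fluorovinyl group, a vinyl group with fluorine on its end carbon.

As drawn, from left to right, this step is a [1,5]-sigmatropic hydrogen shift.

The drawing tells me what has to change. The H2-C2 bond breaks and the H2-C3 bond forms. C2-C7 rises to a double bond, and so does C1-C6. C7-C1 drops to a single bond, and so does C6-C3. C3 becomes a saturated carbon carrying the former H2 and the fluorovinyl group.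

From these structures one would expect the step to cost energy. The forecaster reasoned that all three double bonds formed one conjugated run in the reactant. It reasoned that the saturated C3 would cut the fluorovinyl group off from the other two in the product. Trading a trisubstituted double bond for a terminal one should also cost energy. For the climb, the forecaster pictured the hydrogen crossing in an ordered cyclic arrangement. It expected the carbon-hydrogen bond to break with little new bonding in return until late. The fluorovinyl group should ease the climb slightly, and the energy cost of the step should add to it slightly.

Unless something else is named, an energy here is an electronic energy at ωB97M-V/def2-TZVP on geometries from B3LYP-D3(BJ)/def2-SVP in the gas phase, and a barrier is counted from the reactant at its lowest located minimum.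

The saddle point stands at a barrier of 44.9 kcal/mol in electronic energy above the reactant at its lowest located minimum at ωB97M-V/def2-TZVP//B3LYP-D3(BJ)/def2-SVP in the gas phase. The blind forecast of 37.0 kcal/mol for the barrier in electronic energy above the reactant at its lowest located minimum at ωB97M-V/def2-TZVP//B3LYP-D3(BJ)/def2-SVP in the gas phase lies 7.9 kcal/mol under the calculated value.

Now I walk through the other ways of quoting that same saddle point. Zero-point energy gives a barrier of 41.8 kcal/mol in electronic energy with zero-point energy above the reactant at its lowest located minimum at ωB97M-V/def2-TZVP//B3LYP-D3(BJ)/def2-SVP in the gas phase. Enthalpy gives a barrier of 41.1 kcal/mol in enthalpy above the reactant at its lowest located minimum at ωB97M-V/def2-TZVP//B3LYP-D3(BJ)/def2-SVP in the gas phase.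

The quantity of activation that sets the rate of a step at a given temperature is the gap between the saddle point and the reactant with the thermal motion of the molecules counted in. Here the step has a barrier of 42.6 kcal/mol in free energy (harmonic, 1 atm) above the reactant at its lowest located minimum at ωB97M-V/def2-TZVP//B3LYP-D3(BJ)/def2-SVP in the gas phase. The low-mode treatment gives a barrier of 42.6 kcal/mol in free energy (low modes after Grimme, 1 atm) above the reactant at its lowest located minimum at ωB97M-V/def2-TZVP//B3LYP-D3(BJ)/def2-SVP in the gas phase. The other standard state gives a barrier of 42.6 kcal/mol in free energy (harmonic, 1 M) above the reactant at its lowest located minimum at ωB97M-V/def2-TZVP//B3LYP-D3(BJ)/def2-SVP in the gas phase. With both choices made, the calculation has a barrier of 42.6 kcal/mol in free energy (low modes after Grimme, 1 M) above the reactant at its lowest located minimum at ωB97M-V/def2-TZVP//B3LYP-D3(BJ)/def2-SVP in the gas phase.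

That leaves where the step leads. The calculation shows a 5.0 kcal/mol reaction energy in electronic energy between the minima at the two ends of the path at B3LYP-D3(BJ)/def2-SVP in the gas phase. The step has a 2.3 kcal/mol reaction energy in electronic energy between the minima at the two ends of the path at ωB97M-V/def2-TZVP//B3LYP-D3(BJ)/def2-SVP in the gas phase. The product side sits at an 8.2 kcal/mol reaction energy in electronic energy between the separate, relaxed molecules of the two sides at ωB97M-V/def2-TZVP//B3LYP-D3(BJ)/def2-SVP in the gas phase. The blind forecast of 6.0 kcal/mol for the reaction energy in electronic energy between the separate, relaxed molecules of the two sides at ωB97M-V/def2-TZVP//B3LYP-D3(BJ)/def2-SVP in the gas phase lies 2.2 kcal/mol under the calculated value.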